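Question: which bonds does this step make, which does it lose, and how does the step stand within its class? As drawn in `C[N+:4](=[CH2:9])[CH2-:1].CCC[CH:2]=[CH2:5]>>CCC[C@@H:2]1[CH2:1][N:4](C)[CH2:9][CH2:5]1`, a methyl group sits on N4 of the ylide, between the methylene carbons C1 and C9, and a propyl group sits on C2 of the alkene, next to the methylene end C5. The step drawn here, read from left to right, is a 1,3-dipolar cycloaddition of an azomethine ylide to an alkene. On the left, the ylide carries a formal positive charge on N4 and a formal negative charge on C1, with N4 double-bonded to C9. Its partner is pentene, with one hydrogen on C2 beside the propyl group. On the right stands one neutral molecule, a pyrrolidine, whose saturated five-membered ring runs through C2, C1, N4, C9 and C5. C2 is drawn there as a stereocentre of one configuration. Two bonds form, C9-C5 and C1-C2. The double bonds C9-N4 and C5-C2 each drop to a single bond. The geometries come from B3LYP-D3(BJ)/def2-SVP and stay the same at both levels; the energies are electronic, in the gas phase; each reaction energy is taken between the separate, relaxed molecules of the two sides. From B3LYP-D3(BJ)/def2-SVP to ωB97M-V/def2-TZVP this step's reaction energy goes from -69.4 kcal/mol to -73.8 kcal/mol; the shift is -4.4 kcal/mol. Within the class, over 449 counted steps, the shift has a median of -6.9 kcal/mol, eight of ten from -8.5 kcal/mol to -5.0 kcal/mol; this step, one of those counted, lies over that span. For a further step of this class, its reaction energy at B3LYP-D3(BJ)/def2-SVP less 6.9 kcal/mol stands for the one at ωB97M-V/def2-TZVP, give or take 1.9 kcal/mol, as far as that span reaches from the median; such a margin covers the move from one level to the other and says nothing of the error left at the second. On this step: -69.4 kcal/mol less 6.9 kcal/mol gives -76.3 kcal/mol, against -73.8 kcal/mol at ωB97M-V/def2-TZVP; the difference, 2.5 kcal/mol, is outside the margin.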